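What barrier and what reaction energy does the step `CC(C)/[CH:7]=[S+:3]/[O-:5].C[C:6]#[C:2]Br>>CC(C)[C@@H:7]1[S:3][O:5][C:6](C)=[C:2]1Br` have at each level of theory, when the geometries come from one optimisation and every other level is a single point on them?

The ring of atoms in which the bonds change holds, at the saddle point, the five reacting atoms C7, S3, O5, C6 and C2. The drawing supplies the rest. The sulfine `CC(C)/[CH:7]=[S+:3]/[O-:5]` carries a positive charge on S3 and a negative charge on O5, and C7 bears the isopropyl group. The alkyne `C[C:6]#[C:2]Br` has bromine on C2 and a methyl group on C6. C7-C2 forms between the sulfine carbon and the bromine-bearing carbon, and O5-C6 forms between the oxygen and the methyl-bearing carbon. C7-S3 drops to a single bond. C2-C6 is drawn triple in the alkyne and double in the product `CC1=C(Br)[C@H](C(C)C)SO1`. The step drawn here, read from left to right, is a 1,3-dipolar cycloaddition of a sulfine (a thiocarbonyl oxide) to an alkyne.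

The saddle point and the minima on both sides were optimised at B3LYP-D3(BJ)/def2-SVP in gas phase. How high is the saddle point above the separated molecules, what reaction energy lies between the two sides, and how far does each single point stand from the geometry's own level? The level is B3LYP-D3(BJ)/def2-SVP in the gas phase and the energies are given in electronic energy, unless something else is named; a barrier is counted from the separated molecules. The calculation finds a barrier in electronic energy above the separated molecules at B3LYP-D3(BJ)/def2-SVP in the gas phase that comes to 9.5 kcal/mol. For the two sides of the step it gives a reaction energy in electronic energy between the separate, relaxed molecules of the two sides at B3LYP-D3(BJ)/def2-SVP in the gas phase that comes to -71.9 kcal/mol.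

Take the basis set next, as a single point on the same structures. This single point yields a barrier in electronic energy above the separated molecules at B3LYP-D3(BJ)/def2-TZVP//B3LYP-D3(BJ)/def2-SVP in the gas phase that comes to 17.2 kcal/mol. Between the two sides stands a reaction energy in electronic energy between the separate, relaxed molecules of the two sides at B3LYP-D3(BJ)/def2-TZVP//B3LYP-D3(BJ)/def2-SVP in the gas phase that comes to -53.1 kcal/mol. Set against B3LYP-D3(BJ)/def2-SVP, B3LYP-D3(BJ)/def2-TZVP//B3LYP-D3(BJ)/def2-SVP raises the barrier, counted from the separated molecules, by 7.7 kcal/mol, both in electronic energy in the gas phase.

What do the same structures give at the next single point? The saddle point now carries a barrier in electronic energy above the separated molecules at B3LYP/6-31G(d)//B3LYP-D3(BJ)/def2-SVP in the gas phase that comes to 18.9 kcal/mol. The two sides are separated by a reaction energy in electronic energy between the separate, relaxed molecules of the two sides at B3LYP/6-31G(d)//B3LYP-D3(BJ)/def2-SVP in the gas phase that comes to -60.7 kcal/mol. Set against B3LYP-D3(BJ)/def2-SVP, B3LYP/6-31G(d)//B3LYP-D3(BJ)/def2-SVP raises the barrier, counted from the separated molecules, by 9.4 kcal/mol, both in electronic energy in the gas phase.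

A last single point remains on the same structures. Its energies contain a barrier in electronic energy above the separated molecules at ωB97M-V/def2-TZVP//B3LYP-D3(BJ)/def2-SVP in the gas phase that comes to 20.1 kcal/mol. For the two sides there is a reaction energy in electronic energy between the separate, relaxed molecules of the two sides at ωB97M-V/def2-TZVP//B3LYP-D3(BJ)/def2-SVP in the gas phase that comes to -59.8 kcal/mol. Set against B3LYP-D3(BJ)/def2-SVP, ωB97M-V/def2-TZVP//B3LYP-D3(BJ)/def2-SVP raises the barrier, counted from the separated molecules, by 10.6 kcal/mol, both in electronic energy in the gas phase.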